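Of the reacting atoms in `C/[CH:5]=[CH:4]/[CH:8]=[CH2:3].C1CC([CH:2]=[O:6])C1>>C[C@@H:5]1[CH:4]=[CH:8][CH2:3][C@@H:2](C2CCC2)[O:6]1`, the carbonyl carbon C2 bears a cyclobutyl group and one hydrogen, while its partner O6 carries no further group. At the ends of the diene `[CH2:3]=[CH:8]/[CH:4]=[CH:5]/C`, C5 bears a methyl group and C3 is a methylene end; the inner carbons C4 and C8 carry hydrogen alone. C3 is to bond to C2 and C5 to O6, so a ring of six atoms closes, with C2 and C5 as its two stereocentres. The new bonds C3-C2 and C5-O6 form. In the same step, C2-O6 drops to a single bond, C3-C8 drops to a single bond, C4-C5 drops to a single bond, and C8-C4 rises to a double bond. The step drawn here, read from left to right, is a hetero-Diels-Alder reaction of a diene with a heterodienophile.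

The saddle point and the minima on both sides were optimised at B3LYP-D3(BJ)/def2-SVP in gas phase. This saddle point is exo, and there the reacting atoms form a ring of six atoms. Every other level enters as a single point on these structures. How high is the barrier at each level, how much energy separates the two sides, and how far do these numbers differ from one level to another?

Unless the sentence names something else, read every energy as electronic energy at B3LYP-D3(BJ)/def2-SVP in the gas phase and every barrier as measured from the separated molecules. For the climb to the saddle point, level after level on the same structures (the saddle point and the minima on both sides, from B3LYP-D3(BJ)/def2-SVP), the barrier in electronic energy above the separated molecules in the gas phase reads 18.6 kcal/mol at B3LYP-D3(BJ)/def2-SVP, 22.1 kcal/mol at B3LYP-D3(BJ)/def2-TZVP, 20.5 kcal/mol at M06-2X/6-31G(d), 16.6 kcal/mol at PBE0-D3(BJ)/def2-SVP, 23.2 kcal/mol at ωB97M-V/def2-TZVP and 24.9 kcal/mol at ωB97X-D/def2-TZVP.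

Now the reaction energies. The level of the optimisation gives a reaction energy of -27.5 kcal/mol at B3LYP-D3(BJ)/def2-SVP in the gas phase, in electronic energy, between the separate, relaxed molecules of the two sides. Single points on the minima give a reaction energy of -19.5 kcal/mol at B3LYP-D3(BJ)/def2-TZVP//B3LYP-D3(BJ)/def2-SVP in the gas phase, in electronic energy, between the separate, relaxed molecules of the two sides, and then a reaction energy of -34.0 kcal/mol at M06-2X/6-31G(d)//B3LYP-D3(BJ)/def2-SVP in the gas phase, in electronic energy, between the separate, relaxed molecules of the two sides. The next single point gives a reaction energy of -35.9 kcal/mol at PBE0-D3(BJ)/def2-SVP//B3LYP-D3(BJ)/def2-SVP in the gas phase, in electronic energy, between the separate, relaxed molecules of the two sides. The two remaining levels give a reaction energy of -28.1 kcal/mol at ωB97M-V/def2-TZVP//B3LYP-D3(BJ)/def2-SVP in the gas phase, in electronic energy, between the separate, relaxed molecules of the two sides, and then a reaction energy of -26.1 kcal/mol at ωB97X-D/def2-TZVP//B3LYP-D3(BJ)/def2-SVP in the gas phase, in electronic energy, between the separate, relaxed molecules of the two sides.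

What remains is the barrier at each single point, set against the level of the optimisation, in the order used above. To begin, in electronic energy in the gas phase, the change from B3LYP-D3(BJ)/def2-SVP to B3LYP-D3(BJ)/def2-TZVP//B3LYP-D3(BJ)/def2-SVP raises the barrier, counted from the separated molecules, by 3.5 kcal/mol. Turning to the next level, in electronic energy in the gas phase, the change from B3LYP-D3(BJ)/def2-SVP to M06-2X/6-31G(d)//B3LYP-D3(BJ)/def2-SVP raises the barrier, counted from the separated molecules, by 1.9 kcal/mol. The third single point comes next: in electronic energy in the gas phase, the change from B3LYP-D3(BJ)/def2-SVP to PBE0-D3(BJ)/def2-SVP//B3LYP-D3(BJ)/def2-SVP lowers the barrier, counted from the separated molecules, by 2.0 kcal/mol. For the fourth, in electronic energy in the gas phase, the change from B3LYP-D3(BJ)/def2-SVP to ωB97M-V/def2-TZVP//B3LYP-D3(BJ)/def2-SVP raises the barrier, counted from the separated molecules, by 4.6 kcal/mol. Finally, in electronic energy in the gas phase, the change from B3LYP-D3(BJ)/def2-SVP to ωB97X-D/def2-TZVP//B3LYP-D3(BJ)/def2-SVP raises the barrier, counted from the separated molecules, by 6.3 kcal/mol.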